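`c1ccc([N+:5](=[CH2:6])[O-:8])cc1.Fc1c(F)c(F)c([C:1]#[CH:2])c(F)c1F`

The question is what happens to the barrier of this cycloaddition when the group on N5 of the nitrone is changed from phenyl to cyclopropyl.

In both members N5 is bonded to the methylene carbon C6 and to the oxygen O8, and it carries the varied group. The alkyne `[CH:2]#[C:1]c1c(F)c(F)c(F)c(F)c1F` bears a pentafluorophenyl ring on C1 and a hydrogen on C2. The phenyl member is drawn as `c1ccc([N+:5](=[CH2:6])[O-:8])cc1.Fc1c(F)c(F)c([C:1]#[CH:2])c(F)c1F>>Fc1c(F)c(F)c([C:1]2=[CH:2][CH2:6][N:5](c3ccccc3)[O:8]2)c(F)c1F` and the cyclopropyl member as `C1CC1[N+:5](=[CH2:6])[O-:8].Fc1c(F)c(F)c([C:1]#[CH:2])c(F)c1F>>Fc1c(F)c(F)c([C:1]2=[CH:2][CH2:6][N:5](C3CC3)[O:8]2)c(F)c1F`. C6-C2 and O8-C1 are the new bonds, C1-C2 drops from a triple to a double bond, and C6-N5 drops to a single bond. The varied group therefore sits on an atom that gains no new bond, directly next to the two nitrone atoms that do.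

The forecaster reasoned that a phenyl group on nitrogen would delocalize the dipole into its ring. It argued that this conjugation would be lost along the path to the ring. The phenyl group was also expected to lower the filled orbital of the nitrone and to weaken its interaction with the alkyne. A cyclopropyl group was thought to leave the charge distribution of the nitrone intact. The forecaster concluded that the cyclopropyl member should have the lower barrier, and it guessed a size for the gap.

Unless something else is named, an energy here is an electronic energy at ωB97M-V/def2-TZVP on geometries from B3LYP-D3(BJ)/def2-SVP in the gas phase and a barrier is counted from the separated molecules. The blind forecast that the cyclopropyl member would have the lower barrier does not hold: the barrier in electronic energy above the separated molecules at ωB97M-V/def2-TZVP//B3LYP-D3(BJ)/def2-SVP in the gas phase for the cyclopropyl member, 11.5 kcal/mol, is higher than that for the phenyl member, 7.8 kcal/mol. As for the size of the gap, the blind forecast of 2.5 kcal/mol for the gap by which the cyclopropyl member would lie below the other, both barriers taken in electronic energy above the separated molecules at ωB97M-V/def2-TZVP//B3LYP-D3(BJ)/def2-SVP in the gas phase, came out 6.2 kcal/mol too large. In the calculation, the barrier in electronic energy above the separated molecules at ωB97M-V/def2-TZVP//B3LYP-D3(BJ)/def2-SVP in the gas phase of the cyclopropyl member lies 3.7 kcal/mol above that of the phenyl member.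

How far has each new bond come at the transition state? The bond orders are of Wiberg's kind, in the IAO basis, at B3LYP-D3(BJ)/def2-SVP. N5 is bonded directly to C6. The next bond to ask about is therefore C6-C2. C6-C2 has made 37% of its change in bond order at the transition state of the phenyl member, and C6-C2 has made 42% of its change in bond order at the transition state of the cyclopropyl member.

Now the bond at the oxygen end, O8-C1. At the transition state of the phenyl member, C6-C2 is further along than O8-C1, and at the transition state of the cyclopropyl member, O8-C1 is less advanced than C6-C2. The two members are about the same in the mean share of their change in bond order that the two forming bonds have made, the share of its change in bond order that O8-C1 has made and the synchronicity, all at the transition state. Along the path, the transition state is early in both members.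

Where does the step end? For the two products, the reaction energy in electronic energy between the separate, relaxed molecules of the two sides at ωB97M-V/def2-TZVP//B3LYP-D3(BJ)/def2-SVP in the gas phase for the cyclopropyl member, -51.1 kcal/mol, is higher than that for the phenyl member, -53.4 kcal/mol.

Finally, the barrier in electronic energy above the separated molecules at B3LYP-D3(BJ)/def2-SVP in the gas phase for the phenyl member, 1.0 kcal/mol, is lower than that for the cyclopropyl member, 4.5 kcal/mol.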